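Faced with `c1cc2C(=O)C([C@@H](c3ccccn3)[N:8](CCC[CH2:7][Br:9])CCCC)=C(O)C(=O)c2cc1>>n1c([C@@H]([N+:8]2(CCC[CH2:7]2)CCCC)C2=C(C(c3ccccc3C2=O)=O)O)cccc1.[Br-:9]`, the forecaster thought of a neutral molecule turning into a separated cation and anion. In kind, the step is a ring closure in which an amine displaces bromide from its own chain. What has to be known before anyone can name a barrier? What would lower it, to begin with? The forecaster reasoned that the tether should spare the positioning cost of bringing two partners together. It argued that the five-membered ring should form easily, even with the nitrogen-carbon-bromine angle somewhat short of linear. The forecaster expected the opposite charges to stay close in a tight ion pair. It thought the acidic hydroxyl group might steady the departing bromide.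

And what would raise it? The forecaster reasoned that developing charges with nothing around them should be costly. N8 should be hard to reach, given its butyl chain and the carbon that carries the quinone and pyridine rings. The forecaster thought the enolic hydroxyl group would engage the lone pair of N8 in the reactant, and that this contact would have to be given up. The electron-poor substituents should also make N8 slightly less nucleophilic. The forecaster weighed these factors and named one figure for the barrier. And the geometry? The forecaster expected a late, charge-separated transition state. C7-Br9 should be stretched well past its normal length, and N8-C7 should be fairly formed.

Now for what the calculation holds. Barriers count from the minimum on the reactant side, as gas-phase electronic energy, where nothing else is named. Energies and structures were produced by a neural network potential named OrbMol v2. How high is the step? The calculation arrives at a barrier that comes to 25.9 kcal/mol. The blind forecast of 24.0 kcal/mol for the barrier was 1.9 kcal/mol too low. What separates the two sides of the step? Here there is a reaction energy of 1.0 kcal/mol between the two end minima, where the products stay together as an ion pair. A single initial conformer lies behind the barrier.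

Next come the bonds. The bond orders are Wiberg values, by GFN2-xTB. How far have the two changing bonds come at the transition state? The optimised structure shows an N8-C7 bond order of 0.42 at the saddle point, beside a C7-Br9 bond order of 0.43. What do the lengths say of the bond that breaks? The computed geometries give C7-Br9 measuring 1.96 Å at the path's start, against C7-Br9 measuring 2.52 Å at the transition state. The guess of 2.55 Å for C7-Br9 ended up 0.03 Å too long. And the bond that forms? The product shows N8-C7 measuring 1.52 Å at the path's product end, and the saddle point shows N8-C7 measuring 2.00 Å in the transition structure. The forecast of 2.05 Å for N8-C7 lay 0.05 Å too long. The potential imitates ωB97M-V in def2-TZVPD. The reaction energy is uphill only because nothing solvates the ions in the gas phase: in a polar solvent such a ring closure runs downhill, to the ammonium salt.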